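Two bonds have to be made in `O=c1o[cH:1][cH:2][cH:5][c:7]1F.CO[C:3]#[C:9]C>>CO[C:3]1=[C:9](C)[C@:7]2(F)C(=O)O[C@H:1]1[CH:2]=[CH:5]2`: C7-C9 and C1-C3. No bond is drawn as breaking: C9-C3 goes from a triple to a double bond, C7-C5 and C2-C1 drop to a single bond, and C5-C2 rises to a double bond. As drawn, from left to right, this step is a Diels-Alder reaction of a 2-pyrone with an alkyne. Partner A is `O=c1o[cH:1][cH:2][cH:5][c:7]1F`, which bears C1, C2, C5 and C7, and partner B is `C[C:9]#[C:3]OC`, which bears C3 and C9.

What sits on the reacting atoms? On partner A, C7 carries the fluorine and is bonded to the ring carbonyl carbon, while C1 carries the ring oxygen. On partner B, C3 carries the methoxy group and C9 the methyl group. C1-C3 thus joins two carbons that each bear an oxygen, and C7-C9 joins the fluorine-bearing carbon to the methyl-bearing one. With such unlike pairs of ends, does the path stop at an intermediate? The path runs in one stage.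

A sceptic next wants the saddle point itself, and a definition for the quantities that describe it. The charges are IAO charges and the bond orders are of Wiberg's kind, in the IAO basis, at B3LYP-D3(BJ)/def2-SVP. The saddle point, which has a single imaginary frequency of 491i cm-1, shows lengths of 2.50 Å for C7-C9 and 2.06 Å for C1-C3 at the transition state. The new bonds end as C7-C9 at 1.55 Å at the product end of the path and C1-C3 at 1.52 Å. How far has each one come? At the transition state, C7-C9 is less advanced than C1-C3: the bond order of C7-C9 at the transition state, 0.21, is smaller than that of C1-C3, 0.39. C7-C9 has covered 22% of the way to its product bond order at the transition state, and C1-C3 has covered 40% of the way to its product bond order. What does the motion across the saddle point do to these two bonds? Of the stretching of the two forming bonds in the imaginary mode, C1-C3 makes up 81%. Where does this point lie between the two ends? The two forming bonds have made 31% of their change in bond order on average at the transition state, and the transition state is early.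

Has charge passed from one partner to the other? The calculation finds a net charge of -0.01 e on partner A at the transition state and a net charge of 0.01 e on partner B at the transition state.

Energies need a convention of their own: unless something else is named, an energy here is an electronic energy at ωB97X-D/def2-SVP on geometries from B3LYP-D3(BJ)/def2-SVP in the gas phase, and a barrier is counted from the separated molecules. What does it cost to bend each partner into its shape at the saddle point? The electronic distortion energy of partner B at B3LYP-D3(BJ)/def2-SVP in the gas phase, 14.7 kcal/mol, is smaller than that of partner A, 18.3 kcal/mol. Against that cost stands an electronic interaction energy of -18.3 kcal/mol between the two distorted partners at the transition state at B3LYP-D3(BJ)/def2-SVP in the gas phase.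

How high is the barrier, and how firmly does one method pin it down? With the saddle point and the minima on both sides kept as optimised at B3LYP-D3(BJ)/def2-SVP, the barrier in electronic energy above the separated molecules in the gas phase comes to 14.8 kcal/mol at B3LYP-D3(BJ)/def2-SVP, 18.6 kcal/mol at B3LYP-D3(BJ)/def2-TZVP, 19.0 kcal/mol at ωB97M-V/def2-TZVP, 22.4 kcal/mol at ωB97X-D/def2-TZVP and 18.7 kcal/mol at ωB97X-D/def2-SVP. Where does the step end? At the far side of the path stands a -49.7 kcal/mol reaction energy in electronic energy between the separate, relaxed molecules of the two sides at ωB97X-D/def2-SVP//B3LYP-D3(BJ)/def2-SVP in the gas phase.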